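`O=c1o[cH:7][cH:3][cH:9][c:8]1F.C[Si](C)(C)[C:2]#[CH:4]>>C[Si](C)(C)[C:2]1=[CH:4][C@:8]2(F)C(=O)O[C@H:7]1[CH:3]=[CH:9]2`

`O=c1o[cH:7][cH:3][cH:9][c:8]1F.c1ccc([C:2]#[CH:4])nc1>>O=C1O[C@H:7]2[CH:3]=[CH:9][C@:8]1(F)[CH:4]=[C:2]2c1ccccn1`

Taken from left to right as drawn, the one reaction is a Diels-Alder reaction of a 2-pyrone with an alkyne and so is the other.

One group separates the two structures: the trimethylsilyl member carries a trimethylsilyl group on C2 where the 2-pyridyl member carries a 2-pyridyl group. On the left-hand side of each reaction stand two molecules, the same fluorinated pyrone and a terminal alkyne. The alkyne has its triple bond between C2 and C4, with hydrogen on C4. In the pyrone, fluorine sits on C8 and hydrogen on C7. On the right-hand side of each reaction stands one molecule, a bicyclic lactone. Two bonds are new there, the same two in both members: C8-C4 and C7-C2. No link between two atoms is gone, but three ring bonds and the alkyne bond are drawn differently on the right. C8-C9 and C3-C7 are single bonds, C9-C3 is a double bond, and C4-C2 is a double bond. The changed group sits directly on C2, an atom whose bonds change, on both sides. On the left, C2 is an alkyne carbon; on the right, it is a ring alkene carbon bonded to C7 and C4. In the trimethylsilyl member, silicon is bonded to C2. In the 2-pyridyl member, the group is joined through the ring carbon next to the ring nitrogen, and that nitrogen stands two bonds from C2.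

Two reaction energies within 1.0 kcal/mol of each other are too close to call; otherwise the more negative one is named as the lower; right-hand side less left-hand side, taken between the separate, relaxed molecules of the two sides: that is either member's reaction energy; what is compared throughout is the reaction energy at B3LYP-D3(BJ)/def2-SVP in the gas phase; neither kind of energy has structures of its own: structures and harmonic frequencies are those of B3LYP-D3(BJ)/def2-SVP; in the zero-point-corrected energy each molecule's electronic energy is raised by the zero-point energy of its harmonic vibrations.

In electronic energy the trimethylsilyl member shows a reaction energy of -33.0 kcal/mol, the 2-pyridyl member one of -42.6 kcal/mol; the 2-pyridyl member's reaction energy is the lower of the two, by 9.6 kcal/mol.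

The reaction energies in the zero-point-corrected energy are -29.5 kcal/mol (the trimethylsilyl member) and -38.8 kcal/mol (the 2-pyridyl member); the two differ by 9.3 kcal/mol, with the 2-pyridyl member the lower.

Subtracting the trimethylsilyl member's reaction energy from the 2-pyridyl member's gives the energy of a formal exchange: the 2-pyridyl member's reaction forwards, the trimethylsilyl member's backwards.

Between electronic energy and the zero-point-corrected energy the shifts in reaction energy are +3.5 kcal/mol for the trimethylsilyl member, +3.8 kcal/mol for the 2-pyridyl member: the difference goes from -9.6 kcal/mol to -9.3 kcal/mol, a change of 0.3 kcal/mol.

The count for this class covers 533 pairs built from 315 reactions: the median sizes are 4.2 kcal/mol for the shift of a reaction energy and 0.2 kcal/mol for the change of a difference; in eight pairs out of ten the change stays at 0.6 kcal/mol or less; for the 414 pairs that can be ranked in electronic energy, the ranking in the zero-point-corrected energy is the same in 393, reversed in none and too close to call in 21; this pair was itself counted.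

Given a further pair from this class, no correction is applied: the difference in electronic energy is taken over in the zero-point-corrected energy, and eight times out of ten that misses by 0.6 kcal/mol or less; the ranking is kept in 393 of 414 ranked pairs; for a single reaction energy the median shift is 4.2 kcal/mol, two times the difference's 0.2 kcal/mol or more; agreement between the two settings is counted; the accuracy of the harmonic treatment is a separate matter.

The rule, applied to this pair, misses by 0.3 kcal/mol, within the 0.6 kcal/mol allowed; and the 2-pyridyl member keeps the lower reaction energy from electronic energy to the zero-point-corrected energy.

How often such an estimate holds was counted on some computed cases of the class; for further cases it may hold less often.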